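The (methoxycarbonyl)methyl member: `COC(=O)C[N+:6](=[CH2:2])[O-:7].CC/[CH:9]=[CH:4]/C=O>>CC[C@H:9]1[CH2:2][N:6](CC(=O)OC)[O:7][C@@H:4]1C=O`

The phenyl member: `c1ccc([N+:6](=[CH2:2])[O-:7])cc1.CC/[CH:9]=[CH:4]/C=O>>CC[C@@H:9]1[CH2:2][N:6](c2ccccc2)[O:7][C@H:4]1C=O`

As drawn, from left to right, either reaction is a 1,3-dipolar cycloaddition of a nitrone to an alkene.

The single change between the two structures is the group on N6: the (methoxycarbonyl)methyl member carries there a methylene carbon bearing a methyl ester, and the phenyl member carries a benzene ring bonded directly through one of its carbons. The rest of the drawing is common to both. Each nitrone is a three-atom unit in which the methylene carbon C2 is double-bonded to N6, and N6, with a formal positive charge, is bonded to O7, with a formal negative charge. The partner in both reactions is an open-chain unsaturated aldehyde with a trans double bond between C9 and C4; C9 bears an ethyl group and C4 bears the formyl group. The new bonds are C2-C9 and O7-C4. In the same step C2-N6 drops to a single bond, as does C9-C4. As drawn, no bond breaks. The changed group sits on N6, the middle atom of the dipole. N6 forms neither new bond; it is the direct neighbour of C2 and of O7, which do. Each product is a saturated five-membered ring of C9, C2, N6, O7 and C4, with nitrogen and oxygen adjacent and with no formal charges. C9 keeps the ethyl group, C4 keeps the formyl group, and N6 keeps the group that distinguishes the two members.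

The kind of energy and the medium stay the same throughout: electronic energy, in the gas phase; which barrier is the lower is said only for gaps over 1.0 kcal/mol; a barrier means, for both members, the height above the separated molecules; one set of geometries, from B3LYP-D3(BJ)/def2-SVP, serves both levels. Each member's transition state is the endo one; the exo paths are not compared here.

At M06-2X/def2-TZVP, the (methoxycarbonyl)methyl member has a barrier of 7.1 kcal/mol and the phenyl member one of 9.3 kcal/mol; the gap is 2.2 kcal/mol, and the lower barrier is the (methoxycarbonyl)methyl member's.

For the (methoxycarbonyl)methyl member the barrier at ωB97M-V/def2-TZVP is 6.4 kcal/mol, for the phenyl member it is 8.3 kcal/mol, a gap of 1.9 kcal/mol with the (methoxycarbonyl)methyl member as the lower.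

The change from M06-2X/def2-TZVP to ωB97M-V/def2-TZVP moves the (methoxycarbonyl)methyl member's barrier by -0.7 kcal/mol and the phenyl member's by -1.0 kcal/mol: the gap (the phenyl member's barrier less the (methoxycarbonyl)methyl member's) goes from +2.2 kcal/mol to +1.9 kcal/mol and so moves by 0.3 kcal/mol.

Taking the counted pairs of the class together, 268 pairs of 330 reactions, 0.7 kcal/mol is the median size of a barrier's move and 0.2 kcal/mol that of a gap's; eight of ten gaps move by 0.5 kcal/mol or less; where the gap is called at M06-2X/def2-TZVP, in 170 pairs, the order holds at ωB97M-V/def2-TZVP in 159, turns in none and is too close to call in 11; this pair is among those counted.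

Turning to a further pair of the class, the gap at ωB97M-V/def2-TZVP is estimated as the gap at M06-2X/def2-TZVP, plus or minus 0.5 kcal/mol in eight cases of ten; against a gap's 0.2 kcal/mol, a barrier's own median move is 0.7 kcal/mol: twice as much or more; these numbers are on the change of level alone, not on how true either level is.

With 0.3 kcal/mol, the move of this pair's gap lies within the allowance of 0.5 kcal/mol; the pair's order holds: the (methoxycarbonyl)methyl member has the lower barrier at M06-2X/def2-TZVP and at ωB97M-V/def2-TZVP.

How often such an estimate holds was counted on some computed cases of the class; for further cases it may hold less often.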